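What sits on the reacting atoms of `c1n[cH:9][n:4][n:2][cH:5]1.COc1ccccc1C[C:8]#[CH:1]>>COc1ccccc1C[c:8]1[cH:9]nc[cH:5][cH:1]1.[N:2]#[N:4]`? The six-membered ring of `c1[cH:5][n:2][n:4][cH:9]n1` holds C9 and C5, and each of these two carbons bears one hydrogen. N4 is bonded to C9, N2 is bonded to C5, and the two nitrogens are bonded to each other. The third ring nitrogen stands next to C9, and a ring carbon bearing hydrogen stands next to C5. In `[CH:1]#[C:8]Cc1ccccc1OC` the triple bond ends at C1, which carries a hydrogen. C8 carries a methylene group joined to a benzene ring, and that ring has a methoxy group on the neighbouring ring carbon.

Which bonds change on the way to the products? C5-C1 and C9-C8 form, while C5-N2 and N4-C9 break. The two nitrogens leave as `N#N`, and the six-membered ring of `COc1ccccc1Cc1cccnc1` remains. The saddle point and the minima on both sides were optimised at B3LYP-D3(BJ)/def2-SVP, and every other level here is a single point on those structures. As drawn, from left to right, this step is a Diels-Alder reaction of a triazine or pyridazine with an alkyne in which dinitrogen leaves in the same kinetic step. From the saddle point the path followed at this level leads down to the aromatic ring and dinitrogen and passes the bicyclic adduct's geometry without stopping at a minimum.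

How high does the saddle point stand, and where do the products lie? Here the level is B3LYP-D3(BJ)/def2-SVP in the gas phase, energies are told in electronic energy and a barrier is measured from the separated molecules, save where something else is named. The calculation gives a barrier of 16.5 kcal/mol in electronic energy above the separated molecules at B3LYP-D3(BJ)/def2-SVP in the gas phase. For the step as a whole, it comes out with a -101.3 kcal/mol reaction energy in electronic energy between the separate, relaxed molecules of the two sides at B3LYP-D3(BJ)/def2-SVP in the gas phase.

What do the same structures give at the next level? Single points there yield a barrier of 28.2 kcal/mol in electronic energy above the separated molecules at B3LYP/def2-SVP//B3LYP-D3(BJ)/def2-SVP in the gas phase. In electronic energy in the gas phase, the change from B3LYP-D3(BJ)/def2-SVP to B3LYP/def2-SVP//B3LYP-D3(BJ)/def2-SVP raises the barrier, counted from the separated molecules, by 11.7 kcal/mol. For the step as a whole, these single points come to a -97.1 kcal/mol reaction energy in electronic energy between the separate, relaxed molecules of the two sides at B3LYP/def2-SVP//B3LYP-D3(BJ)/def2-SVP in the gas phase.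

One level remains, and it differs in both functional and basis set. What does it give for this saddle point? Its single points yield a barrier of 24.3 kcal/mol in electronic energy above the separated molecules at ωB97X-D/def2-TZVP//B3LYP-D3(BJ)/def2-SVP in the gas phase. In electronic energy in the gas phase, the change from B3LYP-D3(BJ)/def2-SVP to ωB97X-D/def2-TZVP//B3LYP-D3(BJ)/def2-SVP raises the barrier, counted from the separated molecules, by 7.8 kcal/mol. For the step as a whole, the same single points come to a -101.8 kcal/mol reaction energy in electronic energy between the separate, relaxed molecules of the two sides at ωB97X-D/def2-TZVP//B3LYP-D3(BJ)/def2-SVP in the gas phase.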